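Which bonds change when this nitrone meets this alkene, and what does the barrier of the step come to?

Start with the groups at the reacting atoms. The nitrone `C1CC1[N+:4](=[CH2:3])[O-:5]` has a cyclopropyl ring on N4, which carries the formal positive charge. N4 is double-bonded to the methylene carbon C3 and single-bonded to O5, which carries the formal negative charge. C3 bears only hydrogens. The alkene `N#CC[CH:9]=[CH2:8]` has its double bond between C8, a terminal methylene, and C9, which bears one hydrogen and a cyanomethyl group: a methylene carbon next to C9, with the cyano group on that carbon. The whole step as drawn is `C1CC1[N+:4](=[CH2:3])[O-:5].N#CC[CH:9]=[CH2:8]>>N#CC[C@H:9]1[O:5][N:4](C2CC2)[CH2:3][CH2:8]1`. The step drawn here, read from left to right, is a 1,3-dipolar cycloaddition of a nitrone to an alkene.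

Now follow the atoms. Two bonds form. C3-C8 is a new bond that joins the two methylene ends, one from each molecule. O5-C9 is a new bond that joins the nitrone oxygen to the alkene carbon carrying the cyanomethyl group. C3-N4 drops to a single bond, and C8-C9 drops to a single bond. The transition state is endo, and at that saddle point the reacting atoms C3, N4, O5, C9 and C8 form a ring of five atoms. The cyclopropyl ring and the cyano group are drawn unchanged on both sides of the arrow.

The product `N#CC[C@@H:9]1[CH2:8][CH2:3][N:4](C2CC2)[O:5]1` has a new saturated ring of five atoms, in which N4 and O5 stand side by side and no longer carry formal charges. C9 is now a stereocentre, bonded to O5, and bears the cyanomethyl group, while N4 bears the cyclopropyl ring.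

Barriers from the separated molecules, in electronic energy, in the gas phase, on geometries optimised at B3LYP-D3(BJ)/def2-SVP. 8.6 kcal/mol at B3LYP-D3(BJ)/def2-SVP, 13.0 kcal/mol at B3LYP-D3(BJ)/def2-TZVP: this step's barrier moves by +4.4 kcal/mol between the two. Among the 299 steps of its class computed alike the median move is +5.5 kcal/mol; between +4.3 kcal/mol and +6.6 kcal/mol lie eight of ten: this step lies inside that span. Add the class's median to a barrier at B3LYP-D3(BJ)/def2-SVP: in eight of ten or more of these steps the sum lay within 1.2 kcal/mol of the barrier at B3LYP-D3(BJ)/def2-TZVP; on a next step of the class allow for as much. Held against this step: the sum, 14.1 kcal/mol, lies 1.1 kcal/mol from the barrier at B3LYP-D3(BJ)/def2-TZVP, 13.0 kcal/mol: inside the allowance.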